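The bonds to be made and broken, named by their atom labels, are read from the drawn step `C[C-:4]([CH:6]=[CH2:3])[N+:8](C)=[CH2:9]>>C[C:4]1=[CH:6][CH2:3][CH2:9][N:8]1C`. The step drawn here, read from left to right, is a 1,5-electrocyclisation of a C-vinyl azomethine ylide. One bond has to be made, C9-C3, and no atom parts from a neighbour, yet three bonds between the reacting atoms are redrawn as well. The reactant is an open-chain molecule, neutral overall, with two formal charges: a negative charge on C4 and a positive charge on N8. A double bond joins N8 to the methylene end C9. C4 carries the vinyl group, in which C6 is the inner carbon and C3 the methylene end. A methyl group stands on C4, and another stands on N8. The new bond C9-C3 joins the two methylene ends. N8-C9 drops to a single bond, C6-C3 drops to a single bond, and C4-C6 rises to a double bond. The product is a neutral five-membered ring of four carbons and one nitrogen, with no formal charge on any atom. Energies, geometries and harmonic frequencies alike come from B3LYP-D3(BJ)/def2-SVP, gas phase; in this class one molecule becomes another; each reaction energy is the difference between the reactant and the product, each at its lowest located minimum: what the product side has, less what the reactant side has; free energies are for ideal gases at 298.15 K, each species at 1 atm. A correction of +2.9 kcal/mol leads from this step's reaction energy of -38.2 kcal/mol in electronic energy to -35.3 kcal/mol in free energy. +1.7 kcal/mol is the entropy term by itself: with the count of molecules unchanged, translation carries over and rotation nearly so; the remaining +1.2 kcal/mol of the correction comes from zero-point energy and thermal enthalpy. Class aside, over 14,077 computed steps in which one molecule becomes another, none larger than 26 non-hydrogen atoms, 0.0 kcal/mol is the median correction, and from -1.7 kcal/mol to +2.8 kcal/mol lie four in five; for any such step of a class not counted here the electronic reaction energy stands as the estimate; margin 2.8 kcal/mol. Among 124 counted steps of this class the median correction is +2.7 kcal/mol; +2.1 kcal/mol to +3.2 kcal/mol holds four in five; this step's own correction lies inside that range. The finer rule puts the reaction energy in free energy of a further step of the class at its electronic reaction energy plus 2.7 kcal/mol, margin 0.6 kcal/mol, as far as that range reaches from the median; such a margin covers the correction alone and says nothing of how accurate either reaction energy is. Here the rule by the count of molecules leaves -38.2 kcal/mol as it stands, and the calculation gives -35.3 kcal/mol: a gap of 2.9 kcal/mol, outside that rule's margin of 2.8 kcal/mol. By the class's median, -38.2 kcal/mol plus 2.7 kcal/mol, the estimate for this step is -35.5 kcal/mol: a gap of 0.2 kcal/mol to the computed -35.3 kcal/mol, inside the class's margin of 0.6 kcal/mol; the nearer estimate is the class's.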